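How large is the correction to this step's reaction energy, and what is its sign?

Read the groups off the drawing: `N#Cc1cccc([C:6]#[C:5][CH2:4][B:8]2OCCO2)c1.[CH2:2]=[O:7]>>N#Cc1cccc([C:6](=[C:5]=[CH2:4])[CH2:2][O:7][B:8]2OCCO2)c1`. On the left, C6 bears a benzene ring with a cyano group on it, and C4, a methylene carbon, bears B8, the boron of a five-membered ring of boron, two oxygens and two carbons. C5 stands between them, and the triple bond joins C6 to C5. In the other molecule, formaldehyde, C2 bears two hydrogens and a double bond to O7.

As drawn, from left to right, this step is a propargylboration of an aldehyde, in which the far end of the triple bond takes the carbonyl carbon over a ring of six.

The molecule with the triple bond is a propargylic boronic ester. The product side has one molecule, an allene whose three carbons are C6, C5 and C4, with a borate ester at the end of a side chain on C6. Two bonds are new there. C6-C2 forms, joining the alkyne carbon that bears the benzene ring to the carbonyl carbon of formaldehyde. B8-O7 forms, joining the boron to the carbonyl oxygen, and B8 then has three oxygens on it. One bond is gone: C4-B8 breaks, which leaves C4 as the methylene end of the allene. O7-C2 drops to a single bond, and C5-C4 rises to a double bond. C6-C5, triple on the left, is double on the right.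

Geometries, harmonic frequencies and energies are all computed at B3LYP-D3(BJ)/def2-SVP in the gas phase; the class is one in which two molecules become one; each reaction energy is the difference between the separate, relaxed molecules of the two sides: what the product side has, less what the reactant side has. A correction of +4.2 kcal/mol leads from this step's reaction energy of -48.9 kcal/mol in electronic energy to -44.7 kcal/mol with zero-point energy. Every vibration keeps some energy even at absolute zero, its zero-point energy, and the correction is the change of that energy; two molecules end as one, so free motion has turned into further vibrations, and the product side holds more zero-point energy. Over 30,156 computed steps of every class in which two molecules become one (up to 28 non-hydrogen atoms), +4.5 kcal/mol is the median correction, and from +3.4 kcal/mol to +5.6 kcal/mol lie four in five; so the rule by the count of molecules reads, for a step of no known class: its electronic reaction energy plus 4.5 kcal/mol, with 1.1 kcal/mol as the margin. That count is mostly of cycloadditions, though, and a whole class of any kind can lie outside its margin. Counting this class alone, 48 steps give a median correction of +3.8 kcal/mol, four in five between +3.1 kcal/mol and +4.3 kcal/mol; the step told here stands inside that range. With the class known, add 3.8 kcal/mol to a further step's electronic reaction energy to get the one with zero-point energy, with a margin of 0.7 kcal/mol, and at least four in five of the counted corrections lie that near the median; neither margin says how accurate a reaction energy is at this level: each measures the spread of the correction. For this step the count of molecules alone leads to -44.4 kcal/mol, the calculation to -44.7 kcal/mol: a gap of 0.3 kcal/mol, inside the count's margin of 1.1 kcal/mol. With the class's median instead, -48.9 kcal/mol plus 3.8 kcal/mol makes -45.1 kcal/mol, 0.4 kcal/mol away from the computed -44.7 kcal/mol, inside the class's margin of 0.7 kcal/mol; here the rule by the count of molecules comes nearer.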